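Can you walk me through this step, `O([C@H](c1[c:8](c(=O)cc(C(C)C)cc1)[O-:2])c1ccccc1)CC.[CH2:1]([Br:4])C=C>>[CH2:1]([O:2][c:8]1c([C@H](c2ccccc2)OCC)ccc(C(C)C)cc1=O)C=C.[Br-:4]`, and tell me how hard it is?

Let us begin with what the drawing shows. In the substrate, O2 carries the negative charge and sits on C8. C8 has two ring neighbours: the carbon of the ring carbonyl group, and the carbon that bears the side chain with its ethoxy and phenyl groups. That ring has seven members. In the allyl bromide, C1 is a methylene carbon bonded to Br4 and to the vinyl group. One bond has to form, O2-C1, and one has to break, C1-Br4. In the product, O2 bears the allyl group, and bromide stands alone as an anion.

The change drawn is a halide displacement at carbon by an aryloxide.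

What would someone with only these structures say? The forecaster reasoned that the charge on O2 would spread over the carbonyl oxygen and the ring. It reasoned that this would make O2 a weak nucleophile and raise the barrier. It expected the allyl group and bromide, as a good leaving group, to lower the barrier. The forecaster expected a fairly central transition state, with C1-Br4 stretched and O2-C1 well above its final length.

Now let us look at the transition state itself. The saddle point shows 1.95 Å for O2-C1 and 2.61 Å for C1-Br4 at the saddle. For comparison, the two reference lengths are C1-Br4 measuring 1.98 Å at the path's start and O2-C1 measuring 1.45 Å at the path's product end. As to the forming bond, the blind forecast of 2.03 Å for O2-C1 in the transition structure lay 0.08 Å too long. The guess of 2.38 Å for C1-Br4 proved 0.23 Å too short. The geometry around C1 has an angle O2-C1-Br4 of 165° in the transition structure.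

How far have the bonds changed in that picture? GFN2-xTB gave the Wiberg bond orders and the charges. Around O2 and C1, the computation returns an O2-C1 bond order of 0.36 in the transition state, a C1-Br4 bond order of 0.36 and a C8-O2 bond order of 1.36.

That leaves your question of how hard the step is. Gas-phase electronic energy is meant, measured from the complex of both partners, where nothing else is named. A neural network potential named OrbMol v2 yielded the coordinates and energies. The climb comes out as a barrier of 18.1 kcal/mol. The blind guess of 14.0 kcal/mol for the barrier came out 4.1 kcal/mol too low. The path started from one starting conformer. The potential was fitted to ωB97M-V in def2-TZVPD.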